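`O=S(N(CC)CC)(c1ccc(cc1)[S:4]([C@H:6]1[CH2:3][C@@H:1]([CH2:5][CH2:7][CH2:2]1)[C:8](=O)OCC)(=O)=O)=O`

Look first at what hangs on the ring. An ethyl ester sits on C1 through its carbonyl carbon C8, and an aryl sulfonyl group sits on C6 through S4. C1 and C6 are both bonded to C3, which carries only hydrogens and stands between them. Follow the arm past S4 and you reach a benzene ring, and at the opposite position of that ring a second sulfonyl group leads to a sulfonamide nitrogen with a pair of ethyl groups.

Here is the molecule: `O=S(N(CC)CC)(c1ccc(cc1)[S:4]([C@H:6]1[CH2:3][C@@H:1]([CH2:5][CH2:7][CH2:2]1)[C:8](=O)OCC)(=O)=O)=O`

The moving part is the ring C1-C5-C7-C2-C6-C3. No bond forms or breaks: this is a cyclohexane ring moving out of its chair. C5, C7 and C2 form the bare stretch on the far side from C3, and the ester and the aryl sulfonyl arm ride along on C1 and C6 as the ring folds. Both stereocentres are set in the drawing, and the motion keeps them. OrbMol v2 (a neural network potential) produced structures and energies. Here is how I read the rest.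

The drawing leaves some questions open. Which way does each group point in the starting chair? Is that chair the better of the pair? Where does the fold end, and how deep does the ring pucker on the way? What does the climb cost, in electronic energy and in free energy?

C8 on C1 is equatorial and S4 on C6 is axial in the starting chair. The path starts from this chair, which need not be the lower one. From the chair the ring passes to a twist-boat. The ring's puckering amplitude is 0.55 Å in the chair, 0.59 Å at the top and 0.78 Å in the twist-boat.

Barriers start from the first minimum, in gas-phase electronic energy, except where stated. On leaving its starting shape, the ring meets a barrier of 9.7 kcal/mol in electronic energy. The path started from one starting conformer. The step ends 4.8 kcal/mol above its start in electronic energy. The twist-boat needs 4.9 kcal/mol in electronic energy for the reverse step. With vibrations counted, the ring faces a barrier of 9.7 kcal/mol in free energy at 298 K, low modes treated after Grimme. In free energy at 298 K the end lies at 4.3 kcal/mol against the start.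

The potential stands in for ωB97M-V with def2-TZVPD. When you open the structures, start at C3 and look at the ester on C1 and S4 on C6 at each of the points in turn. This is the first leg of a ring inversion; the way on to the other chair was not computed.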